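I begin with the drawing. `O=[S:3]1(=O)[CH2:2][CH:6]=[CH:5][C@H:9]1Br` and `O=[S:3]1(=O)[CH2:2][CH:6]=[CH:5][C@H:9]1F` are both five-membered rings with sulfur in the ring. The ring runs S3, C2, C6, C5, C9, with two oxygens on S3 and a double bond between C6 and C5. The bromo member carries bromine on C9, and the fluoro member carries fluorine there. C2 is a plain methylene end. Nothing else differs.

I write the step for the bromo member: `O=[S:3]1(=O)[CH2:2][CH:6]=[CH:5][C@H:9]1Br>>O=[S:3]=O.Br/[CH:9]=[CH:5]\[CH:6]=[CH2:2]`. Two bonds break: C2-S3 and C9-S3. Sulfur dioxide leaves and a diene stays behind. C2-C6 rises to a double bond, C5-C9 rises to a double bond, and C6-C5 drops to a single bond. The halogen sits directly on an atom that loses its bond to sulfur.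

What should a change at that spot do? The forecaster reasoned that C9 would flatten on its way to a diene terminus. It thought fluorine would hold tightly to a tetrahedral carbon and would give back little to the developing pi system, though the second point is probably mistaken, as a fluorine lone pair overlaps well with a carbon p orbital. The forecaster mistook bromine for the better donor into that pi system, when fluorine is the better pi donor, and thought bromine should ease the loosening of C9-S3. The forecaster expected the bromo member to have the lower barrier. The forecaster reasoned that the halogen was a spectator to the bond-breaking, and it expected a gap to match.

I need energies now. Energies are given in electronic energy at ωB97M-V/def2-TZVP//B3LYP-D3(BJ)/def2-SVP in the gas phase, unless something else is named, and a barrier is counted from the reactant at its lowest located minimum. The direction comes next. The blind forecast that the bromo member would have the lower barrier does not hold: the barrier in electronic energy above the reactant at its lowest located minimum at ωB97M-V/def2-TZVP//B3LYP-D3(BJ)/def2-SVP in the gas phase for the bromo member, 36.3 kcal/mol, is higher than that for the fluoro member, 31.9 kcal/mol. In the calculation, the barrier in electronic energy above the reactant at its lowest located minimum at ωB97M-V/def2-TZVP//B3LYP-D3(BJ)/def2-SVP in the gas phase of the bromo member lies 4.4 kcal/mol above that of the fluoro member. As for the size, the blind forecast of 2.0 kcal/mol for the gap by which the bromo member would lie below the other, both barriers taken in electronic energy above the reactant at its lowest located minimum at ωB97M-V/def2-TZVP//B3LYP-D3(BJ)/def2-SVP in the gas phase, came out 6.4 kcal/mol too large.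

I turn to the transition states and take the bonds one at a time. By bond order is meant the Wiberg bond order in the IAO basis, by charge the IAO charge, at B3LYP-D3(BJ)/def2-SVP. My next question is C9-S3 against C2-S3 in the bromo member. At the transition state of the bromo member, C9-S3 and C2-S3 are about equally far along. Where does each saddle point sit on the path? The transition state is central in both members. And the two breaking bonds, the sulfur and the evenness? The two members are about the same in the mean share of their change in bond order that the two breaking bonds have made, the charge on S3 and the synchronicity, all at the transition state.

What differs is the charge. I look at C9, the carbon bearing the halogen. The charge on C9 at the transition state of the bromo member, -0.26 e, is more negative than that at the transition state of the fluoro member, 0.10 e. Then I look at the methylene end. The charge on C2 at the transition state of the bromo member, -0.32 e, is more positive than that at the transition state of the fluoro member, -0.35 e.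

Where does the step end? Both members finish at sulfur dioxide plus a diene. The reaction energy in electronic energy between the separate, relaxed molecules of the two sides at ωB97M-V/def2-TZVP//B3LYP-D3(BJ)/def2-SVP in the gas phase for the bromo member, 12.7 kcal/mol, is higher than that for the fluoro member, 10.8 kcal/mol.

Last, I set the barriers side by side once more at the level of the geometries. The barrier in electronic energy above the reactant at its lowest located minimum at B3LYP-D3(BJ)/def2-SVP in the gas phase for the bromo member, 21.7 kcal/mol, is higher than that for the fluoro member, 17.5 kcal/mol.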